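The lactone `O=[C:5]1[O:6][CH2:7][CH:9]=[CH:2][C@H:4]1c1ccco1` is a six-membered ring. A furyl group sits on C4, and C4 is bonded to the carbonyl carbon C5 and to the alkene carbon C2. The ring oxygen O6 links C5 to the methylene carbon C7, and C9 joins C7 to C2 through the ring's carbon-carbon double bond. In this step C4-C5 and C7-O6 break. C4-C2, C9-C7 and O6-C5 each rise to a double bond, and C2-C9 drops to a single bond. What leaves is carbon dioxide, `O=C=O`, and the carbons C4, C2, C9 and C7 remain as the diene `[CH2:7]=[CH:9]/[CH:2]=[CH:4]/c1ccco1`, with the furyl group on C4.

The forecaster reasoned that carbon dioxide would be an extremely poor dienophile. Forming the lactone by addition should then be only weakly favourable, and the reverse fragmentation should not be very uphill. The forecaster thought that the stabilization of the ester would be traded for the stable double bonds of carbon dioxide, and that the two sides would lie close in electronic energy, with the products slightly above. The furan ring should conjugate with the new double bond at C4, and that conjugation should lower the barrier. The forecaster also argued that such a loss of carbon dioxide would call for strong heating.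

For the energies that follow, the level is ωB97M-V/def2-TZVP//B3LYP-D3(BJ)/def2-SVP in the gas phase and the energies are given in electronic energy, unless something else is named; a barrier is counted from the reactant at its lowest located minimum. For this fragmentation the calculation arrives at a barrier in electronic energy above the reactant at its lowest located minimum at ωB97M-V/def2-TZVP//B3LYP-D3(BJ)/def2-SVP in the gas phase that comes to 42.9 kcal/mol. The blind forecast of 38.0 kcal/mol for the barrier in electronic energy above the reactant at its lowest located minimum at ωB97M-V/def2-TZVP//B3LYP-D3(BJ)/def2-SVP in the gas phase lies 4.9 kcal/mol under the calculated value. The balance between the two sides of the step comes out as a reaction energy of -5.5 kcal/mol in electronic energy between the separate, relaxed molecules of the two sides at ωB97M-V/def2-TZVP//B3LYP-D3(BJ)/def2-SVP in the gas phase. The blind forecast of 1.0 kcal/mol for the reaction energy in electronic energy between the separate, relaxed molecules of the two sides at ωB97M-V/def2-TZVP//B3LYP-D3(BJ)/def2-SVP in the gas phase lies 6.5 kcal/mol over the calculated value.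

The saddle point can also be revisited with other functionals and basis sets. With the saddle point and the minima on both sides kept as optimised at B3LYP-D3(BJ)/def2-SVP, the barrier in electronic energy above the reactant at its lowest located minimum in the gas phase comes to 36.4 kcal/mol at B3LYP-D3(BJ)/def2-SVP, 41.6 kcal/mol at ωB97X-D/6-311+G(d,p), 42.2 kcal/mol at ωB97X-D/def2-TZVP and 42.9 kcal/mol at ωB97M-V/def2-TZVP. Set against the geometry's own level, going from B3LYP-D3(BJ)/def2-SVP to ωB97X-D/6-311+G(d,p)//B3LYP-D3(BJ)/def2-SVP, in electronic energy in the gas phase, raises the barrier, counted from the reactant at its lowest located minimum, by 5.2 kcal/mol. In the same comparison, going from B3LYP-D3(BJ)/def2-SVP to ωB97X-D/def2-TZVP//B3LYP-D3(BJ)/def2-SVP, in electronic energy in the gas phase, raises the barrier, counted from the reactant at its lowest located minimum, by 5.8 kcal/mol.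

Solvent enters last, through continuum models. Going from the gas phase to a conductor-like polarizable continuum model of acetonitrile at B3LYP-D3(BJ)/def2-SVP, in electronic energy, lowers the barrier, counted from the reactant at its lowest located minimum, by 1.3 kcal/mol, while going from the gas phase to the SMD (solvation model based on density) continuum model of acetonitrile at B3LYP-D3(BJ)/def2-SVP, in electronic energy, moves the barrier, counted from the reactant at its lowest located minimum, by 0.8 kcal/mol, which counts as about the same. For the second solvent, going from the gas phase to a conductor-like polarizable continuum model of toluene at B3LYP-D3(BJ)/def2-SVP, in electronic energy, moves the barrier, counted from the reactant at its lowest located minimum, by 0.6 kcal/mol, which counts as about the same, and going from the gas phase to the SMD (solvation model based on density) continuum model of toluene at B3LYP-D3(BJ)/def2-SVP, in electronic energy, moves the barrier, counted from the reactant at its lowest located minimum, by 0.1 kcal/mol, which counts as about the same.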